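What could the forecaster see, and what could it not? It saw no number of the calculation. It had the two structures, the bonds that change, the level and the medium. Partner A is `N[O:5][CH:4]=O`, which bears C4 and O5, and partner B is `[CH:8]#[C:2]C`, which bears C2 and C8. The drawings settle some matters at once. Partner A carries an amino group on O5, and O5 is joined to the formyl carbon C4. In the product, C2 holds the methyl group and O5, while C8 is joined to C4, which keeps its carbonyl oxygen. So C4-C8 and C2-O5 form, C4-O5 breaks, and the triple bond C2-C8 of partner B is a double bond in the product.

The drawings leave the rest open: how high the climb is, and what the saddle point looks like. What should one expect from the structures alone? The forecaster pictured a four-membered ring of C2, C8, C4 and O5 at the transition state. It reasoned that such a ring would force poor orbital overlap, since the triple bond would have to engage the oxygen lone pair and the carbonyl carbon at once while C4-O5 stretched. The forecaster argued that the amino group on O5 would make cleaving C4-O5 somewhat cheaper. The terminal carbon C8 should attack the electrophilic carbon C4, and the forecaster judged that polarity sensible. The forecaster concluded that poor overlap and the absence of a catalyst would set the height of the barrier. The forecaster expected bond making and bond breaking to run roughly in step. C4-O5 would be stretched but unbroken, and C2-O5 would be partly formed. The forecaster pictured all the bonds midway and concluded that the transition state would be central.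

Now to what has to be checked. Is there a genuine saddle point to speak of? The optimised structure has a single imaginary frequency of 454i cm-1.

How high does it stand? A height means something only once its terms are fixed. The level is ωB97M-V/def2-TZVP//B3LYP-D3(BJ)/def2-SVP in the gas phase and the energies are given in electronic energy, unless something else is named; a barrier is counted from the separated molecules. Can a single method settle the question? Three answers are on hand. The first answer is a 45.8 kcal/mol barrier in electronic energy above the separated molecules at B3LYP-D3(BJ)/def2-SVP in the gas phase. The second answer is a 54.3 kcal/mol barrier in electronic energy above the separated molecules at M06-2X/def2-TZVP//B3LYP-D3(BJ)/def2-SVP in the gas phase. The third answer is a 51.7 kcal/mol barrier in electronic energy above the separated molecules at ωB97M-V/def2-TZVP//B3LYP-D3(BJ)/def2-SVP in the gas phase. The blind forecast of 50.0 kcal/mol for the barrier in electronic energy above the separated molecules at ωB97M-V/def2-TZVP//B3LYP-D3(BJ)/def2-SVP in the gas phase was 1.7 kcal/mol too low, which counts as a hit.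

The geometry comes next, one bond at a time. What has to be known for the new bond to oxygen is where it ends and where it stands at the saddle point. Two distances mark this out: C2-O5 measuring 1.35 Å at the product end of the path and C2-O5 measuring 2.03 Å at the transition state. The forecast of 1.95 Å for C2-O5 was 0.08 Å too short, which counts as a hit.

And the bond that breaks? The path starts with C4-O5 measuring 1.35 Å at the reactant end of the path, and the saddle point has C4-O5 measuring 1.58 Å at the transition state. The forecast of 1.85 Å for C4-O5 was 0.27 Å too long.

What of the carbon-carbon bond that ties the two partners? The path ends with C4-C8 measuring 1.46 Å at the product end of the path, and the saddle point has C4-C8 measuring 1.78 Å at the transition state.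

Distances alone leave one thing open, so a common measure is needed. By bond order is meant the Wiberg bond order in the IAO basis, by charge the IAO charge, at B3LYP-D3(BJ)/def2-SVP. Has charge moved between the partners at all? Partner A has taken up 0.24 e of charge at the transition state, and partner B has given up 0.24 e of charge at the transition state.

What do the bonds themselves look like at the top of the climb? The saddle point has C4-C8 with a bond order of 0.57 at the transition state, C2-O5 with a bond order of 0.27 and C4-O5 with a bond order of 0.66. Beside them stands C2-C8 with a bond order of 2.23.

How far has each change gone, measured from its own start to its own end? C4-C8 stands at 51% of its change in bond order. C2-O5 stands at 24% of its change in bond order. C4-O5 stands at 39% of its change in bond order. Set side by side, at the transition state, C2-O5 is less advanced than C4-C8, and at the transition state, C4-O5 is further along than C2-O5. One question remains, and it concerns the saddle point as a whole. The three forming and breaking bonds have made 38% of their change in bond order on average at the transition state. The blind forecast that the transition state would be central does not hold: this is an early transition state.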